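A: Take `CC(C)[C:5]([C:7](C)=[C:4](C)[CH3:3])=[O:2]>>CC(C)/[C:5](=[C:7](\C)[C:4](C)=[CH2:3])[OH:2]`: the bond H3-O2 has to form and H3-C3 has to break.

B: What lies between those two ends?

A: A chain of five heavy atoms as drawn: C3, C4, C7, C5 and O2. H3 starts on the methyl carbon C3 and ends on the oxygen O2. The reactant has its carbon-carbon double bond at C4-C7 and its carbonyl at C5-O2.

B: And in the product?

A: C3-C4 rises to a double bond, and C7-C5 rises to a double bond. C4-C7 drops to a single bond, and C5-O2 drops to a single bond. The oxygen now carries H3, and C3 is a methylene end.

B: What kind of step is that?

A: The step drawn here, read from left to right, is a [1,5] sigmatropic shift of hydrogen from a methyl group, cis to the carbonyl group, to the oxygen of an enone or enal, giving a dienol.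

B: Where do the structures on the path come from?

A: The saddle point and the minima on both sides were optimised at B3LYP-D3(BJ)/def2-SVP. Every other level is a single point on those geometries.

B: Two questions, then. How high is the barrier at each level, and how far does each single point stand from the level of the geometry?

A: Barriers come first. For the energies, what follows is electronic energy at B3LYP-D3(BJ)/def2-SVP in the gas phase, with each barrier counted from the reactant at its lowest located minimum, wherever nothing else is named.

B: Where do we start?

A: The calculation finds a barrier that comes to 26.1 kcal/mol above the reactant at its lowest located minimum, in electronic energy at B3LYP-D3(BJ)/def2-SVP in the gas phase.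

B: And the first single point?

A: It yields a barrier that comes to 29.9 kcal/mol above the reactant at its lowest located minimum, in electronic energy at B3LYP/6-31G(d)//B3LYP-D3(BJ)/def2-SVP in the gas phase.

B: The next two?

A: One has a barrier that comes to 29.6 kcal/mol above the reactant at its lowest located minimum, in electronic energy at M06-2X/6-311+G(d,p)//B3LYP-D3(BJ)/def2-SVP in the gas phase. The other has a barrier that comes to 29.3 kcal/mol above the reactant at its lowest located minimum, in electronic energy at M06-2X/def2-TZVP//B3LYP-D3(BJ)/def2-SVP in the gas phase.

B: And the last two?

A: Here the step shows a barrier that comes to 28.4 kcal/mol above the reactant at its lowest located minimum, in electronic energy at ωB97X-D/def2-SVP//B3LYP-D3(BJ)/def2-SVP in the gas phase. The final single point yields a barrier that comes to 29.6 kcal/mol above the reactant at its lowest located minimum, in electronic energy at ωB97X-D/def2-TZVP//B3LYP-D3(BJ)/def2-SVP in the gas phase.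

B: Now the reaction energies, in the same order. What separates the two ends of the step?

A: The step carries a reaction energy that comes to 10.5 kcal/mol between the reactant and the product, each at its lowest located minimum, in electronic energy at B3LYP-D3(BJ)/def2-SVP in the gas phase, and the first single point has a reaction energy that comes to 14.6 kcal/mol between the reactant and the product, each at its lowest located minimum, in electronic energy at B3LYP/6-31G(d)//B3LYP-D3(BJ)/def2-SVP in the gas phase. The following pair shows a reaction energy that comes to 8.9 kcal/mol between the reactant and the product, each at its lowest located minimum, in electronic energy at M06-2X/6-311+G(d,p)//B3LYP-D3(BJ)/def2-SVP in the gas phase and a reaction energy that comes to 8.6 kcal/mol between the reactant and the product, each at its lowest located minimum, in electronic energy at M06-2X/def2-TZVP//B3LYP-D3(BJ)/def2-SVP in the gas phase. The last pair shows a reaction energy that comes to 11.1 kcal/mol between the reactant and the product, each at its lowest located minimum, in electronic energy at ωB97X-D/def2-SVP//B3LYP-D3(BJ)/def2-SVP in the gas phase and a reaction energy that comes to 10.8 kcal/mol between the reactant and the product, each at its lowest located minimum, in electronic energy at ωB97X-D/def2-TZVP//B3LYP-D3(BJ)/def2-SVP in the gas phase.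

B: Back to the barrier. What is the shift at the first single point?

A: Set against B3LYP-D3(BJ)/def2-SVP, B3LYP/6-31G(d)//B3LYP-D3(BJ)/def2-SVP raises the barrier, counted from the reactant at its lowest located minimum, by 3.8 kcal/mol; both barriers are in electronic energy in the gas phase.

B: And at the next two?

A: Set against B3LYP-D3(BJ)/def2-SVP, M06-2X/6-311+G(d,p)//B3LYP-D3(BJ)/def2-SVP raises the barrier, counted from the reactant at its lowest located minimum, by 3.5 kcal/mol; both barriers are in electronic energy in the gas phase. Set against B3LYP-D3(BJ)/def2-SVP, M06-2X/def2-TZVP//B3LYP-D3(BJ)/def2-SVP raises the barrier, counted from the reactant at its lowest located minimum, by 3.2 kcal/mol; both barriers are in electronic energy in the gas phase.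

B: And the last two?

A: Set against B3LYP-D3(BJ)/def2-SVP, ωB97X-D/def2-SVP//B3LYP-D3(BJ)/def2-SVP raises the barrier, counted from the reactant at its lowest located minimum, by 2.3 kcal/mol; both barriers are in electronic energy in the gas phase. Set against B3LYP-D3(BJ)/def2-SVP, ωB97X-D/def2-TZVP//B3LYP-D3(BJ)/def2-SVP raises the barrier, counted from the reactant at its lowest located minimum, by 3.5 kcal/mol; both barriers are in electronic energy in the gas phase.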